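The question: what happens along the step `C/[C:7](O)=[CH:9]\N[C:1](=O)[OH:8]>>C[C:7](O)([OH:8])[C@@H:9]1N[C:1]1=O`, how high does its transition state lie, and how far has each bond come there?

The forecaster could see these two structures, the bonds that change, the level and the medium; it could see no number of the calculation. In the reactant, C7 carries a methyl group and a hydroxyl group and is double-bonded to C9. C9 carries the nitrogen, and the nitrogen is joined to C1, which bears a carbonyl oxygen and the hydroxyl oxygen O8. The drawn product has a three-membered ring of C1, C9 and the nitrogen, and C7 now carries two hydroxyl groups beside its methyl group. Read from the drawings, C1-C9 forms, C7-O8 forms, C1-O8 breaks and C7-C9 drops to a single bond.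

The forecaster reasoned that the carbamic acid group and the enol would both give up their conjugation. It argued that the closing ring would pinch the carbonyl carbon to an unnatural angle. It pictured O8 bridging C1 and C7 in an awkward ring of four atoms. The forecaster mistakenly thought the two hydroxyl groups on C7 would offer no stabilising feature in exchange for the enol; two oxygens on one carbon do bring some anomeric stabilisation. The forecaster concluded that the product would lie much higher in energy than the reactant. It inferred that the transition state should look like the product and lie late on the path. The forecaster expected all these costs to show up in the barrier, and it named a figure. It reasoned that a late geometry would demand considerable advance toward the ring, so that C1-C9 should be substantially formed and still long. It expected C1-O8 to be stretched noticeably past its normal length.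

Turning to the calculation, what follows is electronic energy at ωB97M-V/def2-TZVP on geometries from B3LYP-D3(BJ)/def2-SVP in the gas phase wherever nothing else is named, with each barrier counted from the minimum at the reactant end of the path. The step carries a reaction energy in electronic energy between the minima at the two ends of the path at ωB97M-V/def2-TZVP//B3LYP-D3(BJ)/def2-SVP in the gas phase that comes to 37.5 kcal/mol. For the climb itself, keeping the structures of the saddle point and of the minima on both sides as B3LYP-D3(BJ)/def2-SVP gave them, the barrier in electronic energy above the minimum at the reactant end of the path in the gas phase is 85.7 kcal/mol at B3LYP-D3(BJ)/def2-SVP, 86.7 kcal/mol at M06-2X/def2-TZVP and 83.7 kcal/mol at ωB97M-V/def2-TZVP. The blind forecast of 62.0 kcal/mol for the barrier in electronic energy above the minimum at the reactant end of the path at ωB97M-V/def2-TZVP//B3LYP-D3(BJ)/def2-SVP in the gas phase lies 21.7 kcal/mol under the calculated value.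

Geometry comes next, beginning with the bond that closes the ring. The finished ring has C1-C9 measuring 1.47 Å at the product end of the path, and the optimised saddle point has C1-C9 measuring 1.56 Å at the transition state. The forecast of 2.05 Å for C1-C9 is 0.49 Å longer than the calculated value.

The bond that breaks is the next one to ask about. The structures along the path have C1-O8 measuring 1.36 Å at the reactant end of the path and C1-O8 measuring 1.66 Å at the transition state. The forecast of 1.95 Å for C1-O8 is 0.29 Å longer than the calculated value.

The new bond of the moving oxygen shows C7-O8 measuring 1.93 Å and C7-O8 measuring 1.41 Å at the product end of the path.

How far each bond has come needs a measure: the bond orders are of Wiberg's kind, in the IAO basis and the charges are IAO charges, at B3LYP-D3(BJ)/def2-SVP. The saddle point carries a C1-C9 bond order of 0.73 at the transition state, a C1-O8 bond order of 0.57 and a C7-O8 bond order of 0.38. The carbon-carbon bond of the enol shows a C7-C9 bond order of 1.08. The atom that receives the oxygen carries 0.22 e on C7 at the reactant end of the path and 0.41 e on C7 at the transition state. The moving oxygen itself carries -0.49 e on O8 at the reactant end of the path and -0.54 e on O8 at the transition state.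

Expressed as progress, C1-C9 has covered 78% of the way to its product bond order. For the two bonds at O8, C1-O8 has covered 45% of the way to its product bond order, and C7-O8 has covered 40% of the way to its product bond order. At the transition state, C1-O8 is less advanced than C1-C9, and at the transition state, C7-O8 is less advanced than C1-C9. As for the sequence, along the path C1-C9 changes before C1-O8, and along the path C1-O8 and C7-O8 change together. The path runs in one stage. The calculation assigns the step a synchronicity of 0.78 at the transition state. On average the three forming and breaking bonds stand at 54% of their change in bond order at the transition state. As to the look of the saddle point, the blind forecast that the transition state would be late does not hold: this is a central transition state.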